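`C[C:7]#[CH:5].FC(F)[S:9][OH:1]`

A methyl group sits on C7 of the alkyne, C5 at its other end carries one hydrogen, and in the sulfenic acid a difluoromethyl group sits on S9, next to O1, which bears H1: `C[C:7]#[CH:5].FC(F)[S:9][OH:1]>>C[C:7](=[CH2:5])[S@:9](C(F)F)=[O:1]`. As drawn, from left to right, this step is a syn addition of a sulfenic acid to an alkyne over five centres, giving the vinyl sulfoxide. In the alkyne, C5 and C7 are joined by a triple bond. The O1-H1 bond breaks, and H1 ends up on C5, where the new C5-H1 bond forms. At the other alkyne carbon, the new C7-S9 bond forms. What is new in the product is a C5-C7 double bond, with two hydrogens on C5, the methyl group and S9 on C7, and the difluoromethyl group and a doubly bonded O1 on S9. The two barriers told here count from the separated molecules; in this class two molecules meet at the saddle point; all at B3LYP-D3(BJ)/def2-SVP in the gas phase, the geometries and harmonic frequencies too. No vibration is ever at rest; what all of them keep at absolute zero is the zero-point energy, and its change enters the barrier. This step has an electronic barrier of 9.1 kcal/mol; with zero-point energy it stands at 7.4 kcal/mol: a correction of -1.7 kcal/mol. 338 steps counted for the class: a median correction of -1.3 kcal/mol, four in five between -1.6 kcal/mol and -0.7 kcal/mol; this step's correction lies under that range. To estimate a further step of this class, take 1.3 kcal/mol off its electronic barrier and expect to be within 0.6 kcal/mol, as for at least four in five counted steps. Here: 9.1 kcal/mol less 1.3 kcal/mol leaves 7.8 kcal/mol, against 7.4 kcal/mol computed: 0.4 kcal/mol apart, inside the margin; the margin is the longer of that range's two sides from the median, so a step beyond the end nearer the median can still lie inside it. This step's electronic barrier is better taken from ωB97M-V/def2-TZVP, which on the same geometries gives 16.3 kcal/mol.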